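On both sides of the step the organic frame stays whole: a thiazolidinedione ring with a bromobenzyl group on its ring nitrogen, joined by an exocyclic carbon-carbon double bond to a chlorothiazole ring. The bromine on the benzyl ring and the chlorine on the thiazole keep their places, and the two pyridine rings of the chelate stay joined to each other and to the metal through their nitrogens. The step reads `O=C1S/C(=C\c2s[c:4]([Br:3])nc2Cl)C(=O)N1Cc1ccc(Br)cc1.[Cu:1]<-1([N:2]2CCCC2=O)<-[n]2c(-c3[n]1cccc3)cccc2>>[Cu:1]<-1([N:2]2CCCC2=O)(<-[n]2c(cccc2)-c2cccc[n]12)([c:4]1sc(c(Cl)n1)/C=C1/C(=O)N(C(S1)=O)Cc1ccc(Br)cc1)[Br:3]`. The step is the cleavage of an aryl-halogen bond at a neutral copper complex, an oxidative addition. In the starting complex Cu1 bears bipyridine and a deprotonated pyrrolidinone. The source of energies and coordinates is OrbMol v2, which is a neural network potential. The pyrrolidinone is a lactam ring that meets the metal through N2, the nitrogen beside its carbonyl group. The two molecules lie together as a single complex at the start. The aryl halide is not yet bound to Cu1 at the start, and its approach is part of the climb. The moving carbon, C4, sits in the thiazole between the ring sulfur and the ring nitrogen, and it carries Br3 at the start. As drawn, Cu1-C4 and Cu1-Br3 form while C4-Br3 breaks.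

The drawing leaves the shape of the passage open. How far has C4-Br3 opened at the saddle point? How firmly does Cu1 already hold C4 and Br3 there? What angles does the metal take up around its new partners, and does N2 stay in place on Cu1? And what does the passage cost in energy?

C4-Br3 passes from 1.87 Å in the first minimum to 2.19 Å at the saddle point and to 2.96 Å in the second minimum. Cu1-C4 is 2.00 Å at the transition state and 1.86 Å in the second minimum. Cu1-Br3 goes from 2.40 Å at the saddle to 2.31 Å in the second minimum. The angle C4-Cu1-Br3 is 59° at the saddle and 89° in the second minimum. The angle N2-Cu1-C4 runs from 90° in the transition state to 80° in the second minimum. At the saddle point Cu1-N2 is 1.94 Å, in the second minimum 1.88 Å.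

The last question concerns the energy. All three points were computed with paired spins, as a singlet. OrbMol v2 aims to copy ωB97M-V/def2-TZVPD; a small network trained at this level on similar steps corrected its electronic energies. The electronic energies hold no zero-point energy. Energies are gas-phase electronic energy, measured from the first minimum. This step has an activation barrier of 25.7 kcal/mol. The start is one located arrangement of the partners, in one conformer, which need not be the lowest. The second minimum sits 16.3 kcal/mol above the first, and the profile also holds 9.4 kcal/mol for the reverse step. Only this step of the cycle was computed.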